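The forecaster reasoned that a conjugated chain would keep the silicon within reach of the carbonyl oxygen. The step in question is `C/[C:9](=[CH:8]/[C:5](c1ncco1)=[O:4])[O:7][SiH:1](C)C>>C[C:9](/[CH:8]=[C:5](/c1ncco1)[O:4][SiH:1](C)C)=[O:7]`.

Read the drawing from the left. C9 carries a methyl group and is double-bonded to C8. C9 is also bonded to O7, and O7 is bonded to Si1, which carries a hydrogen and two methyl groups. C8 leads on to C5, where O4 is the carbonyl oxygen and an oxazole ring is the other substituent. The chain between the two oxygens runs O7, C9, C8, C5, O4. In the product O4-Si1 has formed and O7-Si1 has broken. C9-O7 rises to a double bond, and so does C5-C8, while O4-C5 and C8-C9 each drop to a single bond. As drawn, from left to right, this step is a 1,5-shift of a silyl group between the two oxygens of a silyl enol ether of a 1,3-dicarbonyl compound.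

The forecaster reasoned that O4 could approach the silicon with little reorganization. It pictured the silicon passing through a five-coordinate arrangement with the entering and leaving oxygens roughly apical. It reasoned that silicon would tolerate five neighbours readily, and it judged the small silyl group to be no obstacle. The forecaster concluded that these points would keep the barrier down. The forecaster argued that the pi electrons would simply redistribute, and it thought that charge would hardly need to build up. The forecaster assumed that the oxazole ring would draw some electron density toward O4, and it expected the product to be slightly favoured. It reasoned that this asymmetry would keep the transition state central. Both silicon-oxygen distances should be stretched past a normal single bond and should stay well short of a nonbonded contact. O4-Si1 should be marginally longer than O7-Si1.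

Now to the optimised structures, beginning with the bond that the silicon leaves. The calculation starts from O7-Si1 measuring 1.72 Å at the reactant end of the path and arrives at the saddle point with O7-Si1 measuring 1.92 Å at the transition state. The forecast of 1.93 Å for O7-Si1 was 0.01 Å too long, which counts as a hit.

On the other side of the silicon, the new bond finishes as O4-Si1 measuring 1.72 Å at the product end of the path, and the saddle point has O4-Si1 measuring 1.94 Å at the transition state. The forecast of 1.97 Å for O4-Si1 was 0.03 Å too long, which counts as a hit. O4-Si1 at the transition state, 1.94 Å, and O7-Si1, 1.92 Å, are about the same.

Next come the bonds themselves. By bond order is meant the Wiberg bond order in the IAO basis, by charge the IAO charge, at B3LYP-D3(BJ)/def2-SVP. The two bonds to silicon carry a bond order of 0.45 for O4-Si1 at the transition state and a bond order of 0.46 for O7-Si1. The carbon-carbon bonds of the chain stand at a bond order of 1.33 for C5-C8 and a bond order of 1.35 for C8-C9. The two carbon-oxygen bonds stand at a bond order of 1.39 for C9-O7 and a bond order of 1.39 for O4-C5.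

How far along is the saddle point as a whole? O4-Si1 has made 61% of its change in bond order, and O7-Si1 has made 36% of its change in bond order. On average the two forming and breaking bonds stand at 49% of their change in bond order, and the calculation adds a synchronicity of 0.75 at the transition state. The blind forecast that the transition state would be central holds: the saddle point is central.

That leaves the energy. Energies are given in electronic energy at ωB97M-V/def2-TZVP//B3LYP-D3(BJ)/def2-SVP in the gas phase, unless something else is named, and a barrier is counted from the minimum at the reactant end of the path. Setting the two ends of the path side by side brings a reaction energy in electronic energy between the minima at the two ends of the path at ωB97M-V/def2-TZVP//B3LYP-D3(BJ)/def2-SVP in the gas phase that comes to 0.3 kcal/mol.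

What does the surrounding medium do to the barrier? Going from the gas phase to the SMD (solvation model based on density) continuum model of toluene at B3LYP-D3(BJ)/def2-SVP, in electronic energy, moves the barrier, counted from the reactant at its lowest located minimum, by 0.5 kcal/mol, which counts as about the same. Going from the gas phase to the SMD (solvation model based on density) continuum model of acetonitrile at B3LYP-D3(BJ)/def2-SVP, in electronic energy, lowers the barrier, counted from the reactant at its lowest located minimum, by 1.1 kcal/mol.

Now the height of the climb: the barrier in electronic energy above the minimum at the reactant end of the path in the gas phase, always with the saddle point and the minima on both sides as optimised at B3LYP-D3(BJ)/def2-SVP, comes to 7.6 kcal/mol at B3LYP-D3(BJ)/def2-SVP, 10.3 kcal/mol at M06-2X/6-311+G(d,p), 6.9 kcal/mol at PBE0-D3(BJ)/def2-TZVP, 9.8 kcal/mol at ωB97X-D/6-311+G(d,p) and 8.0 kcal/mol at ωB97M-V/def2-TZVP. The blind forecast of 15.0 kcal/mol for the barrier in electronic energy above the minimum at the reactant end of the path at ωB97M-V/def2-TZVP//B3LYP-D3(BJ)/def2-SVP in the gas phase was 7.0 kcal/mol too high.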